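Student: When I see a reaction energy quoted for a step, how far and which way does it get corrected, and what margin do I keep on a further step?

Tutor: Let us begin with the groups on the drawing of the step: `COC(=O)C[N-:2]/[N+:4](C)=[N:9]/C.C[CH:1]=[CH2:5]>>COC(=O)C[N:2]1[N:4](C)[N:9](C)[CH2:5][C@@H:1]1C`. The step drawn here, read from left to right, is a 1,3-dipolar cycloaddition of an azimine to an alkene. In the azimine, the terminal nitrogen N2 carries the formal negative charge and bears a methylene group that leads on to a methyl ester. The middle nitrogen N4 carries the formal positive charge and a methyl group. The other terminal nitrogen, N9, is joined to N4 by a double bond and bears a methyl group of its own. The alkene is propene: C1 is its substituted carbon and holds a methyl group, and C5 is its methylene end, joined to C1 by the double bond.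

One molecule stands on the product side. Two new bonds are drawn there: N9-C5 forms, and N2-C1 forms. N9-N4 drops to a single bond, and C5-C1 drops to a single bond. The formal charges on N2 and N4 are gone. The product is a saturated ring of five atoms, three nitrogens in a row and two carbons. C1 is a stereocentre in the product, drawn with one configuration. At the transition state the reacting atoms form a ring of five atoms, and the arrangement is endo, with methyl as the reference group.

The class is one in which two molecules become one; both reaction energies are taken between the separate, relaxed molecules of the two sides, the reactant side's energy being taken off the product side's; energies, geometries and harmonic frequencies alike come from B3LYP-D3(BJ)/def2-SVP, gas phase. This step's reaction energy: -32.5 kcal/mol in electronic energy, -27.9 kcal/mol with zero-point energy; the correction is +4.6 kcal/mol. Every vibration keeps some energy even at absolute zero, its zero-point energy; two molecules end as one, so free motion has turned into further vibrations, and the product side holds more zero-point energy. For the 22,029 computed steps of whatever class in which two molecules become one, the largest with 28 non-hydrogen atoms, the corrections have their median at +4.5 kcal/mol; +3.4 kcal/mol to +5.6 kcal/mol holds four in five; for a step whose class is not counted, that gives: electronic reaction energy plus 4.5 kcal/mol, margin 1.1 kcal/mol. That count is mostly of cycloadditions, though, and a whole class of any kind can lie outside its margin. +4.6 kcal/mol is the median correction of 232 counted steps of this one class; four in five of them lie from +4.2 kcal/mol to +5.1 kcal/mol; this step lies inside that range. The class's rule gives a further step's reaction energy with zero-point energy as its electronic reaction energy plus 4.6 kcal/mol, give or take 0.5 kcal/mol (how far that range reaches from its median); both margins are on the correction between the two kinds of energy, neither on the level's own error. This step by the coarser rule: -28.0 kcal/mol, against -27.9 kcal/mol from the calculation, a gap of 0.1 kcal/mol, inside that rule's margin of 1.1 kcal/mol. The class's rule on this step: -32.5 kcal/mol plus 4.6 kcal/mol gives -27.9 kcal/mol, which is the computed value to the tenth; the nearer estimate is the class's.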